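The forecaster thought of a linear dipole and a two-carbon partner. The reaction as drawn is `N#CC[C:1]#[N+:9][S-:3].CC[C:2](C=O)=[CH2:6]>>CC[C@:2]1(C=O)[S:3][N:9]=[C:1](CC#N)[CH2:6]1`. As drawn, from left to right, this step is a 1,3-dipolar cycloaddition of a nitrile sulfide to an alkene. Partner A is `N#CC[C:1]#[N+:9][S-:3]`, which bears C1, S3 and N9, and partner B is `[CH2:6]=[C:2](C=O)CC`, which bears C2 and C6. In partner A, N9 stands between C1 and S3, and C1 carries the cyanomethyl chain. In partner B, C6 is an unsubstituted methylene end, while C2 bears the ethyl group and the formyl group. The two bonds that form are C1-C6 and S3-C2, and they close a ring of C1, C6, C2, S3 and N9.

From these structures the forecaster mistook C1 for the nucleophilic end of the dipole, which in a nitrile sulfide is the sulfur. It reasoned that C6 would be the most accessible and most electrophilic position of the alkene, conjugated through C2 to the carbonyl. C1-C6 should therefore form first and be the more advanced bond at the saddle point. Sulfur would have to approach C2, the carbon with both substituents, and that contact should lag well behind the other. The S3-C2 distance should stay considerably longer than C1-C6 at the saddle point. The forecaster judged the barrier from the character of the two partners. It argued that the height would depend on a reactive, short-lived dipole meeting an activated alkene. With one bond partly formed and the other hardly begun, the geometry should stay close to the separated partners. The forecaster concluded that the transition state would be early.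

The saddle point that links the complex of the two partners to the ring has a single imaginary frequency of 291i cm-1. The path has a single stage. What moves in that mode? Of the stretching of the two forming bonds in the imaginary mode, C1-C6 makes up 87%.

The distances come next. At the carbon end of the dipole, the optimised structure has C1-C6 at 2.27 Å at the transition state. The forecast of 2.20 Å for C1-C6 is 0.07 Å shorter than the calculated value and counts as a hit. For scale, the path ends with C1-C6 at 1.51 Å at the product end of the path. At the sulfur end, the optimised structure has S3-C2 at 2.99 Å at the transition state. The forecast of 2.65 Å for S3-C2 is 0.34 Å shorter than the calculated value. The corresponding scale here is S3-C2 at 1.89 Å at the product end of the path.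

Distances alone leave open how far the electrons have reorganised. The charges are IAO charges and the bond orders are of Wiberg's kind, in the IAO basis, at B3LYP-D3(BJ)/def2-SVP. The saddle point carries a C1-C6 bond order of 0.24 at the transition state and an S3-C2 bond order of 0.13. Within the partners, the same structure has a C1-N9 bond order of 2.21 and a C6-C2 bond order of 1.63. C1-C6 has covered 24% of the way to its product bond order, and S3-C2 has covered 15% of the way to its product bond order. The two forming bonds have made 20% of their change in bond order on average. The blind forecast that the transition state would be early holds: this is an early transition state.

Charge is the next quantity to follow along the path. Between the partners, partner A has given up 0.06 e of charge at the transition state, and partner B has taken up 0.06 e of charge at the transition state. On the sulfur atom, the path runs from a charge of -0.09 e on S3 at the reactant end of the path to a charge of 0.04 e on S3 at the transition state. On the methylene end, it runs from a charge of -0.24 e on C6 at the reactant end of the path to a charge of -0.28 e on C6 at the transition state. The frontier orbitals of the two partners can be set beside these charges. The gap from the HOMO of partner A to the LUMO of partner B at B3LYP-D3(BJ)/def2-SVP, 4.5 eV, is smaller than the gap from the HOMO of partner B to the LUMO of partner A at B3LYP-D3(BJ)/def2-SVP, 5.9 eV.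

The energies remain to be taken up. For these, what follows is free energy (low modes after Grimme, 1 atm) at ωB97M-V/def2-TZVP on geometries from B3LYP-D3(BJ)/def2-SVP in the gas phase wherever nothing else is named, with each barrier counted from the complex of the two partners. The step as a whole comes to a reaction energy of -45.3 kcal/mol in free energy (low modes after Grimme, 1 atm) between the minima at the two ends of the path at ωB97M-V/def2-TZVP//B3LYP-D3(BJ)/def2-SVP in the gas phase. Going from the gas phase to the SMD (solvation model based on density) continuum model of acetonitrile at B3LYP-D3(BJ)/def2-SVP, in electronic energy, raises the barrier, counted from the separated molecules, by 2.8 kcal/mol. A second comparison of the same sort comes next. Going from the gas phase to the SMD (solvation model based on density) continuum model of toluene at B3LYP-D3(BJ)/def2-SVP, in electronic energy, raises the barrier, counted from the separated molecules, by 2.1 kcal/mol. The barrier from the complex of the two partners comes last, across the functionals and basis sets. Keeping the structures of the saddle point and of the minima on both sides as B3LYP-D3(BJ)/def2-SVP gave them, the barrier in free energy (low modes after Grimme, 1 atm) above the complex of the two partners in the gas phase is 9.7 kcal/mol at B3LYP-D3(BJ)/def2-SVP, 11.8 kcal/mol at B3LYP/6-31G(d), 9.9 kcal/mol at B3LYP-D3(BJ)/6-31G(d), 13.8 kcal/mol at M06-2X/6-31G(d) and 13.0 kcal/mol at ωB97M-V/def2-TZVP. The blind forecast of 14.0 kcal/mol for the barrier in free energy (low modes after Grimme, 1 atm) above the complex of the two partners at ωB97M-V/def2-TZVP//B3LYP-D3(BJ)/def2-SVP in the gas phase lies 1.0 kcal/mol over the calculated value and counts as a hit.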